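`c1(F)c(cc[c:5](c1)[C@@H:2]1[CH2:3][C@@H:1]([CH2:10]CNC(=O)C)[NH:7][CH2:4][C@H:6]1[NH:8]C(=O)c1cc(c(o1)Cl)-c1n(C)ncc1Cl)F`

The moving part is the ring C1-C3-C2-C6-C4-N7 of this molecule: `c1(F)c(cc[c:5](c1)[C@@H:2]1[CH2:3][C@@H:1]([CH2:10]CNC(=O)C)[NH:7][CH2:4][C@H:6]1[NH:8]C(=O)c1cc(c(o1)Cl)-c1n(C)ncc1Cl)F`. No bond forms or breaks: this is a piperidine ring passing out of its chair. Walk round it with me, colleague, and note what each ring atom carries. C1 sits beside N7 and holds C10, the first carbon of an ethyl chain that ends in an acetamide. C3 is a bare methylene between C1 and C2. C2 holds C5, which belongs to a difluorophenyl ring. Its neighbour C6 holds N8, an amide nitrogen whose carbonyl leads to a chlorofuran, and that furan carries a pyrazole with a chlorine and a methyl group on it. C4 is another bare methylene, and N7 holds H7. The aryl group and the amide therefore stand on adjacent ring carbons, and the acetamide chain stands beside the ring nitrogen. The drawing fixes the configuration at C1, C2 and C6, and the motion keeps all three. The neural network potential OrbMol v2 provided energies and geometries. The drawing leaves several questions open. Which way does each group point in the chair? Does a chair carrying groups like these have to be the ring's best one? Where does the ring go when it leaves, and what happens to its pucker and to N7 along the way? What does the climb cost? In the chair, C10 on C1 is equatorial, C5 on C2 is axial, N8 on C6 is axial and H7 on N7 is equatorial. A chair with an axial group need not be the lower of the ring's two chairs. The ring sets out as a chair and finishes as a twist-boat. The potential was built to copy ωB97M-V in def2-TZVPD. In the chair the total pucker of the ring is 0.59 Å, at the top of the barrier 0.54 Å, in the twist-boat 0.70 Å. The sum of the three bond angles at N7 goes from about 335° in the chair to 345° at the top of the barrier and to about 335° in the twist-boat. Counting starts at the first minimum, in gas-phase electronic energy, if nothing else is said. Leaving the chair takes a climb of 6.8 kcal/mol in electronic energy to the saddle point, alongside a barrier of 6.9 kcal/mol in free energy at 298 K, low modes treated after Grimme. One initial conformer stands behind the barrier. The second minimum sits 3.3 kcal/mol above the first in electronic energy. In free energy at 298 K the end lies at 3.9 kcal/mol against the start. The twist-boat keeps the ring behind a barrier of 3.5 kcal/mol in electronic energy for the way back. The step ends before the other chair, which was not calculated.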